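The forecaster could see the structures of the step `O=[C:5]1[NH:7][CH2:8]CC[NH:1]1>>[H][H].[H]/[N:7]=[CH:8]/CC[N:1]=[C:5]=O`, the bonds that change, the level and the medium. Every number of the calculation lay out of its sight. The drawn ring has six atoms: C5, N7, C8, two further carbons and N1. C5 bears the carbonyl oxygen and is joined to both nitrogens, which makes the reactant a cyclic urea. N1 carries H1, and C8 carries H8. As drawn, the bonds N1-H1, C8-H8 and C5-N7 break and H8-H1 forms. N7-C8 and C5-N1 each rise to a double bond. The ring thus opens to dihydrogen and a chain with an imine end and an isocyanate end.

The forecaster reasoned that the loss of two strong bonds to hydrogen and one carbon-nitrogen single bond would outweigh what would be gained. It thought that the urea carbonyl would help the forming isocyanate. The forecaster assumed that the six-membered geometry would avoid the cost of a four-center loss of dihydrogen. Against this it reasoned that hydrogen transfer between two atoms not bonded to each other would remain the main burden of a thermal process. The forecaster concluded that an endothermic step dominated by bond breaking should have a late transition state. In such a structure the hydrogen-hydrogen bond would already be short, and the N1-H1 bond would be strongly stretched.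

Turning to the calculation, the level is ωB97M-V/def2-TZVP//B3LYP-D3(BJ)/def2-SVP in the gas phase and the energies are given in electronic energy, unless something else is named; a barrier is counted from the minimum at the reactant end of the path. The energy balance of the step stands at a reaction energy of 50.2 kcal/mol in electronic energy between the minima at the two ends of the path at ωB97M-V/def2-TZVP//B3LYP-D3(BJ)/def2-SVP in the gas phase. The crossing itself requires a barrier of 95.2 kcal/mol in electronic energy above the minimum at the reactant end of the path at ωB97M-V/def2-TZVP//B3LYP-D3(BJ)/def2-SVP in the gas phase. The blind forecast of 72.0 kcal/mol for the barrier in electronic energy above the minimum at the reactant end of the path at ωB97M-V/def2-TZVP//B3LYP-D3(BJ)/def2-SVP in the gas phase lies 23.2 kcal/mol under the calculated value.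

The geometry comes next. In the calculation the bond between the two hydrogens appears as H8-H1 measuring 0.90 Å at the transition state. Concerning this distance, the forecast of 1.05 Å for H8-H1 is 0.15 Å longer than the calculated value. The path ends with H8-H1 measuring 0.76 Å at the product end of the path. Next comes N1-H1 measuring 1.01 Å at the reactant end of the path, and the transition state has N1-H1 measuring 1.56 Å at the transition state. As to the stretched bond at N1, the forecast of 1.35 Å for N1-H1 is 0.21 Å shorter than the calculated value. The remaining two bonds start with C8-H8 measuring 1.11 Å at the reactant end of the path and C5-N7 measuring 1.38 Å. The transition state has C8-H8 measuring 1.84 Å at the transition state and C5-N7 measuring 1.52 Å.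

By bond order is meant the Wiberg bond order in the IAO basis, by charge the IAO charge, at B3LYP-D3(BJ)/def2-SVP. The two hydrogens start with 0.11 e on H8 at the reactant end of the path and 0.27 e on H1. At the transition state they carry -0.10 e on H8 at the transition state and 0.11 e on H1. The forming bond comes with H8-H1 with a bond order of 0.62. Among the breaking bonds stand C8-H8 with a bond order of 0.22, N1-H1 with a bond order of 0.28 and C5-N7 with a bond order of 0.85. The imine and isocyanate ends carry N7-C8 with a bond order of 1.47 and C5-N1 with a bond order of 1.29.

The motion across the saddle point has a single imaginary frequency of 922i cm-1. Of the stretching of the four forming and breaking bonds in the imaginary mode, C8-H8 makes up 49%, and of the stretching of the four forming and breaking bonds in the imaginary mode, N1-H1 makes up 38%. C8-H8 stands at 77% of its change in bond order at the transition state, and N1-H1 stands at 70% of its change in bond order. H8-H1 stands at 63% of its change in bond order, and C5-N7 stands at 25% of its change in bond order. On average the four forming and breaking bonds stand at 59% of their change in bond order. The optimised structure comes with a synchronicity of 0.81 at the transition state, and along the path the bonds change in one stage. On the position of the transition state, the blind forecast that the transition state would be late does not hold: the saddle point is central.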